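`O=[C:8]([CH:2]=[N+:9]=[N-:7])[CH2:5]CC1CCC1`

In this step C5-C2 forms. C5-C8 breaks, and C2-N9 breaks as well. The reaction as drawn is `O=[C:8]([CH:2]=[N+:9]=[N-:7])[CH2:5]CC1CCC1>>[N:7]#[N:9].O=[C:8]=[CH:2][CH2:5]CC1CCC1`. As drawn, from left to right, this step is a Wolff rearrangement. The reactant, `[N-:7]=[N+:9]=[CH:2][C:8](=O)[CH2:5]CC1CCC1`, has the carbonyl carbon C8 in the middle of its reacting part, with the oxygen atom doubly bonded to it and two carbon neighbours, C2 and C5. C2 bears one hydrogen atom and is drawn with a double bond to N9, and N9 is joined in turn to the terminal N7; the formal charges are plus on N9 and minus on N7. C5 is a methylene carbon. It is bonded to one further methylene group, and that group is bonded to a four-membered ring of carbon atoms. None of the ring's bonds is among those that change. On the right of the arrow stand two molecules, the nitrogen molecule `[N:7]#[N:9]`, built from N7 and N9, and the chain molecule `O=[C:8]=[CH:2][CH2:5]CC1CCC1`. There C5 is joined to C2 and no longer to C8, C8-C2 is drawn as a double bond, and C8 keeps its double bond to the oxygen atom. N9-N7 is drawn as a triple bond, and neither nitrogen atom carries a formal charge there. The hydrogen atoms stay on the carbon atoms that carry them in the reactant.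

Three things are open. How high is the barrier on this path? Where along the path does the transition state lie? And do C5-C2 and C5-C8 each change together with C2-N9, or one after the other?

By bond order is meant the Wiberg bond order in the IAO basis. What follows is electronic energy at B3LYP-D3(BJ)/def2-SVP in the gas phase wherever nothing else is named, with each barrier counted from the minimum at the reactant end of the path. The atoms to look at are C2, with N9 on one side and C5 on the other, and C8, with its bond to C5. In the calculation, at 27% of the stretch of the path in which the bonds change the electronic energy at B3LYP-D3(BJ)/def2-SVP in the gas phase is 42.2 kcal/mol above the minimum at the reactant end of the path, with C5-C2 at 2.33 Å (bond order 0.09), C5-C8 at 1.56 Å (0.88), C2-N9 at 1.97 Å (0.43). The next place to look at is the highest point of the path. The transition state comes at 38% of the stretch of the path in which the bonds change, and judged by how far the bond changes have come, the transition state is early. For the height of this point, the computed path has a barrier in electronic energy above the minimum at the reactant end of the path at B3LYP-D3(BJ)/def2-SVP in the gas phase that comes to 43.6 kcal/mol. Beside it stands a barrier in electronic energy above the minimum at the reactant end of the path at ωB97M-V/def2-TZVP//B3LYP-D3(BJ)/def2-SVP in the gas phase that comes to 33.4 kcal/mol.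

The sequence of the bond changes is the remaining question. Along the path C5-C2 lags behind C2-N9, and along the path C2-N9 changes before C5-C8. C2-N9 reaches half of its change at 17% of the stretch of the path in which the bonds change. The path runs in one stage. Attention then turns to C5 and its two carbon partners, C8 and C2, and to the distance from C2 to N9. Next on the path, at 75% of the stretch of the path in which the bonds change the electronic energy at B3LYP-D3(BJ)/def2-SVP in the gas phase is 23.6 kcal/mol above the minimum at the reactant end of the path, with C5-C2 at 1.84 Å (bond order 0.67), C5-C8 at 1.94 Å (0.26), C2-N9 at 2.69 Å (0.01). The point at 75% of that stretch is not the path's end: its energy stands 45.8 kcal/mol above the minimum at the product end of the path. The calculation gives a reaction energy of -22.2 kcal/mol in electronic energy between the minima at the two ends of the path at B3LYP-D3(BJ)/def2-SVP in the gas phase. On the same geometries the more reliable ωB97M-V/def2-TZVP gives this step a reaction energy of -32.6 kcal/mol.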